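Study notes: one ring opening in two versions. The 4-nitrophenyl member: `C[C:6]1(C)[CH:7]=[CH:5][C:3](c2ccc([N+](=O)[O-])cc2)=[CH:8][S:9]1>>C[C:6](C)=[CH:7]/[CH:5]=[C:3](/c1ccc([N+](=O)[O-])cc1)[CH:8]=[S:9]`. The ethyl member: `CC[C:3]1=[CH:8][S:9][C:6](C)(C)[CH:7]=[CH:5]1>>CC/[C:3]([CH:8]=[S:9])=[CH:5]/[CH:7]=[C:6](C)C`. Taken from left to right as drawn, the one reaction is a six-electron ring opening of a 2H-thiopyran, in which the bond from sulfur to the saturated ring carbon breaks, to an open-chain thiocarbonyl compound with a cis middle double bond and so is the other.

Same in both: the left-hand side is a six-membered ring of one sulfur and five carbons, with two methyl groups on the saturated carbon. The ring atoms in order are S9, C8, C3, C5, C7 and C6, with C6 bonded back to S9; C6 is the saturated carbon. The right-hand side of each reaction is an open chain: one end is the thiocarbonyl pair C8 and S9, the other end is C6 with its two methyl groups. The bond changes are the same for the 4-nitrophenyl member and the ethyl member. S9-C6 breaks, and no two atoms unconnected on the left are joined on the right. S9-C8 rises to a double bond, C6-C7 rises to a double bond and C5-C3 rises to a double bond. C7-C5 drops to a single bond and C3-C8 drops to a single bond. The changed group sits on C3 on both sides of the arrow. The 4-nitrophenyl member has a benzene ring there, joined through the ring carbon opposite the nitro group; the ethyl member has a two-carbon chain, joined through its methylene carbon. The group therefore stands directly on an atom whose bonds change, C3 being part of both C3-C8 and C5-C3. Of the S9-C6 ends, C3 is separated from S9 by C8 and from C6 by C5 and C7.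

Only the kind of energy changes; level and medium stay B3LYP-D3(BJ)/def2-SVP and the gas phase; lower means further towards the negative; at 1.0 kcal/mol or less apart, two reaction energies are too close to call; for both members the reaction energy is taken between the reactant and the product, each at its lowest located minimum, right-hand side less left-hand side; structures are not part of the comparison: reactants and products are those of B3LYP-D3(BJ)/def2-SVP, and so are the harmonic frequencies; free energy is meant at 298.15 K, with each molecule as an ideal gas at 1 atm. In electronic energy the reaction energy of the 4-nitrophenyl member is 13.7 kcal/mol and that of the ethyl member 10.5 kcal/mol: a difference of 3.2 kcal/mol, and the ethyl member lies lower. For the reaction energy in free energy the calculation returns 10.5 kcal/mol for the 4-nitrophenyl member and 7.7 kcal/mol for the ethyl member; the difference comes to 2.8 kcal/mol, and the lower value belongs to the ethyl member. The difference, the ethyl member's reaction energy less the 4-nitrophenyl member's, is what a formal exchange would cost or give: the ethyl member's reaction forwards together with the 4-nitrophenyl member's backwards. The shifts from electronic energy to free energy are -3.2 kcal/mol (the 4-nitrophenyl member) and -2.8 kcal/mol (the ethyl member); the difference reads -3.2 kcal/mol in electronic energy and -2.8 kcal/mol in free energy and so changes by 0.4 kcal/mol. Within the class (222 counted pairs from 205 reactions), 0.3 kcal/mol is the median size of a difference's change, 2.8 kcal/mol that of a reaction energy's shift; in eight pairs out of ten the change is 0.6 kcal/mol or less; of 181 pairs with a lower member in electronic energy, that member is still the lower in free energy in 171, the other one in none, and the call is too close in 10; that count includes this pair. Looking ahead to the next pair of this class, take the difference as it stands in electronic energy and use that value in free energy: eight pairs out of ten stay within 0.6 kcal/mol; the lower member stays the lower in 171 of 181 pairs that can be ranked; one reaction energy alone shifts by 2.8 kcal/mol in the median, at least double the 0.3 kcal/mol of a difference; the accuracy of the harmonic treatment is not what these counts test. For this pair the rule is off by 0.4 kcal/mol, a miss within the 0.6 kcal/mol that covers eight pairs in ten; the ethyl member stays the lower member, in electronic energy and in free energy.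

How often such an estimate holds was counted on some computed cases of the class; for further cases it may hold less often.

With the geometries unchanged, a better level, ωB97M-V/def2-TZVP, gives electronic reaction energies of +19.6 kcal/mol for the 4-nitrophenyl member and +17.5 kcal/mol for the ethyl member.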